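`CO[C@@H:2]1[C:9](=O)[CH:7]=[C:5]1O[Si](C)(C)C>>CO/[CH:2]=[C:5](/O[Si](C)(C)C)[CH:7]=[C:9]=O`

`CO[C@@H:2]1[C:9](=O)[CH:7]=[C:5]1C(F)F>>CO/[CH:2]=[C:5](/C(F)F)[CH:7]=[C:9]=O`

The two reactions shown share their class: either one, taken from left to right as drawn, is an electrocyclic ring opening of a cyclobutenone to a vinylketene.

Shared by both members: each left-hand side is a four-membered carbon ring with a ketone carbonyl, a methoxy group and one ring double bond, and each right-hand side is an open chain ending in a ketene. Going round the ring: C2 holds the methoxy group, then comes the carbonyl carbon C9, then C7, then C5, which is bonded back to C2. The ring double bond joins C7 and C5.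

Left to right, same bookkeeping for both members. C2-C9 breaks. C5-C2 rises to a double bond. C9-C7 rises to a double bond. C7-C5 drops to a single bond. Read along the chain on the right-hand side: methoxy on C2, then C5, C7, and C9 with its oxygen at the end.

Now the one changed group, on C5. The trimethylsiloxy member has a trimethylsiloxy group there, attached through oxygen; the difluoromethyl member has a difluoromethyl group, attached through carbon. Either group sits directly on an atom whose bonds change, on both sides: on the left-hand side on the ring carbon bonded to C2 and C7, on the right-hand side on the chain carbon between C2 and C7.

Gas phase and electronic energy are common to the four reaction energies; right-hand side less left-hand side, taken between the reactant and the product, each at its lowest located minimum: that is either member's reaction energy; at neither level is a structure relaxed again: reactants and products stand as optimised at B3LYP-D3(BJ)/def2-SVP; reaction energies are ranked with their signs, the more negative being the lower, and not ranked at 1.0 kcal/mol or less apart.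

At B3LYP-D3(BJ)/def2-SVP the trimethylsiloxy member shows a reaction energy of 3.7 kcal/mol, the difluoromethyl member one of -11.6 kcal/mol, so that the difluoromethyl member lies 15.3 kcal/mol lower.

At ωB97M-V/def2-TZVP the reaction energy of the trimethylsiloxy member is 5.5 kcal/mol and that of the difluoromethyl member -7.9 kcal/mol; the difference comes to 13.4 kcal/mol, and the lower value belongs to the difluoromethyl member.

The difference, the difluoromethyl member's reaction energy less the trimethylsiloxy member's, is what a formal exchange would cost or give: the difluoromethyl member's reaction forwards together with the trimethylsiloxy member's backwards.

The shifts from B3LYP-D3(BJ)/def2-SVP to ωB97M-V/def2-TZVP are +1.8 kcal/mol (the trimethylsiloxy member) and +3.7 kcal/mol (the difluoromethyl member): the difference goes from -15.3 kcal/mol to -13.4 kcal/mol, a change of 1.9 kcal/mol.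

In this class, where 350 pairs of 307 reactions are counted, one reaction energy shifts by 2.2 kcal/mol and a pair's difference by 0.8 kcal/mol (median sizes); in eight pairs out of ten the difference changes by 1.4 kcal/mol at most; a lower member is named at B3LYP-D3(BJ)/def2-SVP in 259 pairs; at ωB97M-V/def2-TZVP that member stays lower in 214, gives way in none, and the call is too close in 45; this pair was itself counted.

If a further pair from the class is to be judged, no correction is applied: the difference at B3LYP-D3(BJ)/def2-SVP is taken over at ωB97M-V/def2-TZVP, and eight times out of ten that misses by 1.4 kcal/mol or less; in 214 of the 259 ranked pairs the lower member stays the same; the 0.8 kcal/mol of a difference compares with 2.2 kcal/mol for a reaction energy on its own: at least double; the accuracy of either level is not what these counts test.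

The rule, applied to this pair, misses by 1.9 kcal/mol, outside the 1.4 kcal/mol allowed; the difluoromethyl member stays the lower member, at B3LYP-D3(BJ)/def2-SVP and at ωB97M-V/def2-TZVP.

How often such an estimate holds was counted on some computed cases of the class; for further cases it may hold less often.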